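`FC(F)(F)[C@@H:9]([CH2:4][CH:2]=[CH2:1])[CH:3]=[CH2:8]`

The bonds to make and break, C1-C8 and C4-C9, belong to this reaction: `FC(F)(F)[C@@H:9]([CH2:4][CH:2]=[CH2:1])[CH:3]=[CH2:8]>>FC(F)(F)/[CH:9]=[CH:3]/[CH2:8][CH2:1][CH:2]=[CH2:4]`. The step drawn here, read from left to right, is a Cope rearrangement.

Start with the reactant. It is an open chain of six carbons, running C8, C3, C9, C4, C2, C1, with a double bond at each end: C3-C8 at one end, C1-C2 at the other. C8 and C1 are terminal methylene carbons, and C3 and C2 each bear one hydrogen. C4 is a plain methylene group between C9 and C2. C9 is the one saturated carbon that carries a substituent: it bears a hydrogen, the trifluoromethyl group, C3 and C4. That makes C9 a stereocentre, drawn with one definite configuration. The trifluoromethyl group is the only substituent on the chain, so one of the two reacting sigma bonds, C4-C9, has it right at one of its atoms, while the two terminal carbons that have to meet, C1 and C8, carry hydrogens alone.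

Six bonds change in all. C1-C8 forms as a new bond, joining the two terminal carbons. C4-C9 breaks. C2-C4 rises to a double bond, and so does C9-C3. C1-C2 drops to a single bond, and so does C3-C8. At the saddle point the six reacting atoms form a ring, a chair.

The product is again an open chain, with the new bond at its centre. C4 is now a terminal methylene carbon. C9 is now a double-bond carbon bearing one hydrogen and the trifluoromethyl group, its double bond drawn trans, and the stereocentre is gone.

On geometries from B3LYP-D3(BJ)/def2-SVP throughout: electronic energies in the gas phase, with barriers from the reactant at its lowest located minimum. This step's barrier is 36.0 kcal/mol at M06-2X/def2-TZVP and 38.2 kcal/mol at ωB97M-V/def2-TZVP: it moves by +2.2 kcal/mol. The class's own record, 506 steps computed alike: a median move of +2.2 kcal/mol, eight of ten from +1.8 kcal/mol to +2.8 kcal/mol: this step lies inside that span. Add the class's median to a barrier at M06-2X/def2-TZVP: in eight of ten or more of these steps the sum lay within 0.6 kcal/mol of the barrier at ωB97M-V/def2-TZVP; on a next step of the class allow for as much. Held against this step: the sum, 38.2 kcal/mol, lies 0.0 kcal/mol from the barrier at ωB97M-V/def2-TZVP, 38.2 kcal/mol: inside the allowance.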